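I take the drawing as it stands: `COC(=O)[c:6]1[n:1][cH:2][cH:4][n:5][n:8]1.CS[C:3](C)=[CH2:9]>>COC(=O)[C@@:6]12[N:1]=[CH:2][C@@H:4]([N:5]=[N:8]1)[C@@:3](C)(SC)[CH2:9]2`. The forecaster reasoned at once that the ester on C6 would leave the ring short of electrons. It thought the alkene with its methylthio group would be the electron-rich part.

As drawn, from left to right, this step is a Diels-Alder reaction of an azine with an alkene. Partner A is `COC(=O)[c:6]1[n:1][cH:2][cH:4][n:5][n:8]1`, which bears N1, C2, C4, N5, C6 and N8, and partner B is `[CH2:9]=[C:3](C)SC`, which bears C3 and C9.

I read the structures next. Partner A is a six-membered ring with three nitrogens. C6 carries the ester group. C4 carries a hydrogen and sits opposite C6 across the ring. C3 carries a methyl group and a methylthio group. C9 is the methylene end of the alkene. Two bonds form: C6-C9 and C4-C3. C9-C3 drops to a single bond. N8-N5 rises to a double bond, and so does N1-C2. The product has three bridges between C6 and C4.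

Now the forecaster's line on the geometry. The forecaster reasoned that the methylthio group would push electron density onto C9. It expected C6 to be the most electrophilic site of the ring. C9 attacking C6 should be the primary interaction. It expected C6-C9 to be the shorter forming bond at the transition state. C4-C3 should form late and stay much longer, since C3 would be a quaternary carbon.

Then the height. The forecaster reasoned that a matched pair should need only a small electronic climb. It argued that joining two molecules would add an entropic cost. It expected the substituted alkene carbon to add some further cost. The forecaster concluded that the transition state should be early, since one bond would be loosely engaged and the ring slightly distorted.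

Now I open the calculation and commit to one item at a time. The saddle point comes with a single imaginary frequency of 491i cm-1. The path has a single stage.

I begin with the bond at C9. The optimised structure has a C6-C9 distance of 1.95 Å at the transition state. The forecast of 2.05 Å for C6-C9 was 0.10 Å too long, which counts as a hit.

I move to the bond at C3. Here the structure shows a C4-C3 distance of 2.36 Å. The forecast of 2.75 Å for C4-C3 was 0.39 Å too long.

Lengths are one measure. I want a second one, for how far each bond has come. Charges are IAO charges and bond orders are Wiberg bond orders in the IAO basis, at B3LYP-D3(BJ)/def2-SVP. I find C6-C9 with a bond order of 0.51 at the transition state beside C4-C3 with a bond order of 0.28. At the transition state, C4-C3 is less advanced than C6-C9. C6-C9 stands at 54% of its change in bond order at the transition state, and C4-C3 stands at 30% of its change in bond order. The motion at the saddle point divides between the two: C6-C9 makes up 68% of the stretching of the two forming bonds in the imaginary mode, and C4-C3 makes up 32% of the stretching of the two forming bonds in the imaginary mode.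

The ring bonds come next. I check N8-N5 and N1-C2 and note N8-N5 with a bond order of 1.64 at the transition state and N1-C2 with a bond order of 1.61. The old alkene bond stands as C9-C3 with a bond order of 1.37. I want one figure for the whole structure. On average the two forming bonds stand at 42% of their change in bond order. The blind forecast that the transition state would be early does not hold: the transition state is central.

Now the energies. Energies are given in free energy (harmonic, 1 atm) at ωB97M-V/def2-TZVP//B3LYP-D3(BJ)/def2-SVP in the gas phase, unless something else is named, and a barrier is counted from the separated molecules. I begin with the frontier orbitals. Partner B offers the HOMO of partner B at -5.8 eV at B3LYP-D3(BJ)/def2-SVP, and partner A offers the LUMO of partner A at -2.5 eV at B3LYP-D3(BJ)/def2-SVP. Across the pair, the gap from the HOMO of partner A to the LUMO of partner B at B3LYP-D3(BJ)/def2-SVP, 7.1 eV, is larger than the gap from the HOMO of partner B to the LUMO of partner A at B3LYP-D3(BJ)/def2-SVP, 3.3 eV.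

Next I ask what the climb costs each partner. The electronic distortion energy of partner A at B3LYP-D3(BJ)/def2-SVP in the gas phase, 27.7 kcal/mol, is larger than that of partner B, 13.5 kcal/mol. I commit to the electronic account. The 27.7 kcal/mol of electronic energy to distort partner A, the 13.5 kcal/mol of electronic energy to distort partner B and the electronic interaction energy of -26.6 kcal/mol between them add up to the barrier of 14.6 kcal/mol in electronic energy above the separated molecules at B3LYP-D3(BJ)/def2-SVP in the gas phase.

I look at the two ends of the step. The calculation reports a reaction energy in free energy (harmonic, 1 atm) between the separate, relaxed molecules of the two sides at ωB97M-V/def2-TZVP//B3LYP-D3(BJ)/def2-SVP in the gas phase that comes to 0.8 kcal/mol.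

One height remains. The calculation arrives at a 35.4 kcal/mol barrier in free energy (harmonic, 1 atm) above the separated molecules at ωB97M-V/def2-TZVP//B3LYP-D3(BJ)/def2-SVP in the gas phase. The blind forecast of 26.0 kcal/mol for the barrier in free energy (harmonic, 1 atm) above the separated molecules at ωB97M-V/def2-TZVP//B3LYP-D3(BJ)/def2-SVP in the gas phase was 9.4 kcal/mol too low.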